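`c1ccc(O[C:4](/[CH:5]=[CH:7]\[CH:9]=[CH2:3])=[CH2:1])cc1>>c1ccc(O[C:4]2=[CH:5][CH:7]=[CH:9][CH2:3][CH2:1]2)cc1`

`CC(=O)N[C:4](/[CH:5]=[CH:7]\[CH:9]=[CH2:3])=[CH2:1]>>CC(=O)N[C:4]1=[CH:5][CH:7]=[CH:9][CH2:3][CH2:1]1`

Read from left to right, both reactions drawn here are of one class: each is a 6 pi electrocyclic ring closure.

The single change between the two structures is the group on C4: a phenoxy group, bound through its oxygen, in the phenoxy member, and an acetamido group, bound through its nitrogen, in the acetamido member. Each reactant has an open chain of six carbons, running C1, C4, C5, C7, C9, C3, with three conjugated double bonds; C1 and C3 are its two methylene ends. In both reactions one bond forms, C3-C1, which closes the chain into a ring, and no sigma bond breaks. C4-C1, C7-C5 and C3-C9 each drop to a single bond; C5-C4 and C9-C7 each rise to a double bond. The varied group thus stands on C4, directly next to C1, one end of the new bond, and C4 itself gains no sigma bond. The phenyl ring of the one group and the carbonyl of the other take part in no bond change as drawn. Each product is a six-membered carbon ring with two conjugated double bonds. In it, the group sits on C4, a carbon of the double bond to C5, and C3 and C1 are the two ring methylene carbons.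

The barriers are told in electronic energy, in the gas phase; either member's barrier starts from the reactant at its lowest located minimum; the geometries come from B3LYP-D3(BJ)/def2-SVP for both levels; gaps of 1.0 kcal/mol or less are left uncalled.

At B3LYP-D3(BJ)/def2-SVP one finds a barrier of 26.9 kcal/mol for the phenoxy member and of 25.0 kcal/mol for the acetamido member; between the two lies a gap of 1.9 kcal/mol, the acetamido member being the lower.

At ωB97M-V/def2-TZVP, the phenoxy member has a barrier of 29.3 kcal/mol and the acetamido member one of 27.1 kcal/mol, a gap of 2.2 kcal/mol with the acetamido member as the lower.

The change from B3LYP-D3(BJ)/def2-SVP to ωB97M-V/def2-TZVP moves the phenoxy member's barrier by +2.4 kcal/mol and the acetamido member's by +2.1 kcal/mol; taken as the acetamido member's barrier less the phenoxy member's, the gap is -1.9 kcal/mol at B3LYP-D3(BJ)/def2-SVP and -2.2 kcal/mol at ωB97M-V/def2-TZVP, a move of 0.3 kcal/mol.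

For the 108 pairs counted in this class, which 88 reactions make up, the median size of a barrier's move is 2.4 kcal/mol, that of a gap's move 0.7 kcal/mol; 1.4 kcal/mol or less holds for eight of ten gaps; where the gap is called at B3LYP-D3(BJ)/def2-SVP, in 74 pairs, the order holds at ωB97M-V/def2-TZVP in 47, turns in none and is too close to call in 27; this pair is among those counted.

Turning to a further pair of the class, what the gap is at B3LYP-D3(BJ)/def2-SVP serves as the estimate at ωB97M-V/def2-TZVP, and 1.4 kcal/mol is what eight of ten keep within; a single barrier is another matter: its median move, 2.4 kcal/mol, is at least twice the gap's, 0.7 kcal/mol; what is counted is how the change of level carries through a pair, not the error of either level.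

With 0.3 kcal/mol, the move of this pair's gap lies within the 1.4 kcal/mol that eight of ten keep; the pair's order holds: the acetamido member has the lower barrier at B3LYP-D3(BJ)/def2-SVP and at ωB97M-V/def2-TZVP.

How often such an estimate holds was counted on some computed cases of the class; for further cases it may hold less often.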